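`CCOC(=O)/[CH:1]=[CH:7]/[O:8][CH2:3][C:9]#[CH:5]>>CCOC(=O)[C@H:1]([CH:5]=[C:9]=[CH2:3])[CH:7]=[O:8]`

`CCC/[CH:1]=[CH:7]/[O:8][CH2:3][C:9]#[CH:5]>>CCC[C@H:1]([CH:5]=[C:9]=[CH2:3])[CH:7]=[O:8]`

Taken from left to right as drawn, the one reaction is a propargyl Claisen-type [3,3]-sigmatropic rearrangement to an allene and so is the other.

The ethoxycarbonyl member and the propyl member share the same labelled atoms and the same changes of bonds. On the left-hand side of each stands an ether: O8 links C7, one end of the double bond C1-C7, to C3, a methylene carbon that carries the terminal triple bond C9-C5. On the right-hand side of each stands an aldehyde that also bears an allene: C7 and O8 form the formyl group, and C5, C9 and C3 form the allene chain attached at C1. The right-hand side has the new bond C1-C5, and O8-C3 is lost. C7-O8 rises to a double bond, C1-C7 drops to a single bond and C3-C9 rises to a double bond, while C9-C5, a triple bond on the left-hand side, is a double bond on the right-hand side. C1 is drawn as a stereocentre on the right-hand side. The one group changed is the group on C1: an ethoxycarbonyl group in the ethoxycarbonyl member, a propyl group in the propyl member. C1 carries it on both sides, and C1 is itself one of the atoms whose bonds change.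

Reactants and products keep the structures optimised at B3LYP-D3(BJ)/def2-SVP, where their harmonic frequencies are computed as well; both reaction energies are defined alike: the difference between the reactant and the product, each at its lowest located minimum, with the left-hand side subtracted; neither the level nor the medium changes: each number is a reaction energy at B3LYP-D3(BJ)/def2-SVP in the gas phase; lower means further towards the negative; at 1.0 kcal/mol or less apart, two reaction energies are too close to call; in the free energies the temperature is 298.15 K and each molecule is an ideal gas at 1 atm.

The ethoxycarbonyl member has a reaction energy of -15.9 kcal/mol in electronic energy, the propyl member one of -23.8 kcal/mol; the difference comes to 7.9 kcal/mol, and the lower value belongs to the propyl member.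

The ethoxycarbonyl member's reaction energy in free energy amounts to -18.2 kcal/mol, the propyl member's to -24.9 kcal/mol, so that the propyl member lies 6.7 kcal/mol lower.

The difference, the propyl member's reaction energy less the ethoxycarbonyl member's, is what a formal exchange would cost or give: the propyl member's reaction forwards together with the ethoxycarbonyl member's backwards.

On going from electronic energy to free energy the reaction energy of the ethoxycarbonyl member shifts by -2.3 kcal/mol, the one of the propyl member by -1.1 kcal/mol; the difference was -7.9 kcal/mol and becomes -6.7 kcal/mol: a change of 1.2 kcal/mol.

For 79 pairs from 54 reactions of the class, the median shift of a reaction energy is 1.2 kcal/mol in size, the median change of a difference 0.9 kcal/mol; eight in ten differences change by 1.5 kcal/mol or less; a lower member can be named in electronic energy in 69 pairs: in free energy the same member is lower in 67, the other in none, and the call is too close in 2; this pair is part of that count.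

If the pair is a new one of this class, no correction is applied: the difference in electronic energy is taken over in free energy, and eight times out of ten that misses by 1.5 kcal/mol or less; of the 69 ranked pairs the ranking survives in 67; single reaction energies are shifted more, but less than twice as much: 1.2 kcal/mol against 0.9 kcal/mol in the median; the counts compare one setting with the other and give no verdict on the harmonic treatment.

In this pair the difference changes by 1.2 kcal/mol, within the rule's 1.5 kcal/mol; the propyl member stays the lower member, in electronic energy and in free energy.

How often such an estimate holds was counted on some computed cases of the class; for further cases it may hold less often.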